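Notes to self on a methyl shift, starting at the reactant end with every bond still as drawn. The reactant is `[H]/[N:8]=[C:1](\C#N)[NH:7][CH2:4][CH3:9]`. C1 is the middle carbon: it carries a cyano group, a double bond to the imine nitrogen N8 (which bears one hydrogen), and a single bond to the amine nitrogen N7. N7 carries the ethyl group, with the methylene carbon C4 attached to N7 and the methyl carbon C9 at the end of the chain.

The product is `[N-]=C=[C:1]([NH:8][CH3:9])[NH:7][CH2+:4]`. Reading the two drawings side by side, the methyl carbon has changed partners. C9-C4 breaks and C9-N8 forms. In the drawing C4 is left as a cationic methylene on N7, and the negative charge sits on the terminal nitrogen of what was the cyano group, now drawn cumulated onto C1. C1-N8 drops to a single bond. The atoms involved are C9, C4, N7, C1 and N8, so the transition state is a ring of five atoms, with the methyl carbon passing between the two ends of the chain C4, N7, C1, N8.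

Questions to carry along the path. Where do C9 and its two partners stand near the start of the stretch in which the bonds change? Where in that stretch does the transition state lie? Do the bond changes come in one go or in separate stages? How high is the barrier?

Conventions, so I do not have to look them up again: what follows is electronic energy at B3LYP-D3(BJ)/def2-SVP in the gas phase wherever nothing else is named, with each barrier counted from the minimum at the reactant end of the path. Also, the bond orders are of Wiberg's kind, in the IAO basis and the charges are IAO charges.

The thing to look at near the start of the stretch is the methyl carbon and its distance to each partner. The calculation gives this much: 4% into the stretch of the path in which the bonds change, the electronic energy at B3LYP-D3(BJ)/def2-SVP in the gas phase stands at 43.5 kcal/mol above the minimum at the reactant end of the path; C9-N8 is 2.47 Å long (bond order 0.05), C9-C4 is 1.91 Å long (0.93).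

Next question is the shape of the path as a whole. According to the calculation, along the path the bonds change in one stage. For each of the two bonds there is a midpoint marker worth noting. C9-C4 reaches half of its change at 50% of the stretch of the path in which the bonds change. C9-N8 reaches half of its change at 57% of that stretch.

Now the location of the top. The calculation finds that the transition state comes at 55% of that stretch, and judged by how far the bond changes have come, the transition state is central.

What does the top cost? For the path itself the calculation gives an 82.4 kcal/mol barrier in electronic energy above the minimum at the reactant end of the path at B3LYP-D3(BJ)/def2-SVP in the gas phase. A single point on the same geometries gives an 89.8 kcal/mol barrier in electronic energy above the minimum at the reactant end of the path at ωB97M-V/def2-TZVP//B3LYP-D3(BJ)/def2-SVP in the gas phase.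

Last stop is the far side, close to the end of the stretch. Look again at the methyl carbon, at its distance to N8 and to the methylene carbon it came from, and at the energy there. In the calculation, 95% into the stretch of the path in which the bonds change, the electronic energy at B3LYP-D3(BJ)/def2-SVP in the gas phase stands at 58.2 kcal/mol above the minimum at the reactant end of the path; C9-N8 is 1.67 Å long (bond order 0.92), C9-C4 is 2.62 Å long (0.07).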